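`CC/[C:8](C)=[S+:5]/[O-:2].COC(=O)[CH:3]=[CH2:4]`

Let us start with what sits on the board. C8 carries a methyl and an ethyl group, and its neighbour S5 holds O2, with a formal positive charge on S5 and a formal negative charge on O2. On the other partner, C3 carries the ester group and C4 is a methylene end. Written out, the step is `CC/[C:8](C)=[S+:5]/[O-:2].COC(=O)[CH:3]=[CH2:4]>>CC[C@@:8]1(C)[S:5][O:2][CH2:4][C@H:3]1C(=O)OC`.

As drawn, from left to right, this step is a 1,3-dipolar cycloaddition of a sulfine (a thiocarbonyl oxide) to an alkene.

C8-C3 and O2-C4 are new bonds, so a ring closes through C8, S5, O2, C4 and C3, five atoms in all. C8-S5 drops to a single bond, and C3-C4 drops to a single bond too. The transition state we are after is endo, with the ester carbonyl group s-trans to the C3-C4 double bond.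

What can we say from the structures alone? The forecaster reasoned that the ester group would lower the empty orbital of the alkene and speed the addition. The forecaster judged that the two alkyl groups on C8 would raise the barrier and eat into the energy released. The forecaster argued that a weak carbon-sulfur double bond should make the sulfine a reactive partner. It expected the trade of two pi bonds for two sigma bonds to leave the reaction running downhill.

Now we need energies, and here energies are given in electronic energy at ωB97M-V/def2-TZVP//B3LYP-D3(BJ)/def2-SVP in the gas phase, unless something else is named, and a barrier is counted from the separated molecules. The climb to the saddle point shows a barrier in electronic energy above the separated molecules at ωB97M-V/def2-TZVP//B3LYP-D3(BJ)/def2-SVP in the gas phase that comes to 18.5 kcal/mol. On the height of this climb, the blind forecast of 16.0 kcal/mol for the barrier in electronic energy above the separated molecules at ωB97M-V/def2-TZVP//B3LYP-D3(BJ)/def2-SVP in the gas phase lies 2.5 kcal/mol under the calculated value.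

How far does that height move from one level to the next? Keeping the structures of the saddle point and of the minima on both sides as B3LYP-D3(BJ)/def2-SVP gave them, the barrier in electronic energy above the separated molecules in the gas phase is 6.7 kcal/mol at B3LYP-D3(BJ)/def2-SVP, 17.2 kcal/mol at B3LYP-D3(BJ)/def2-TZVP, 9.0 kcal/mol at M06-2X/6-31G(d), 12.0 kcal/mol at ωB97X-D/def2-SVP and 18.5 kcal/mol at ωB97M-V/def2-TZVP. Take the first comparison: going from B3LYP-D3(BJ)/def2-SVP to B3LYP-D3(BJ)/def2-TZVP//B3LYP-D3(BJ)/def2-SVP, in electronic energy in the gas phase, raises the barrier, counted from the separated molecules, by 10.5 kcal/mol. The second one runs the same way: going from B3LYP-D3(BJ)/def2-SVP to M06-2X/6-31G(d)//B3LYP-D3(BJ)/def2-SVP, in electronic energy in the gas phase, raises the barrier, counted from the separated molecules, by 2.3 kcal/mol. And for the third, going from B3LYP-D3(BJ)/def2-SVP to ωB97X-D/def2-SVP//B3LYP-D3(BJ)/def2-SVP, in electronic energy in the gas phase, raises the barrier, counted from the separated molecules, by 5.4 kcal/mol.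

Where does the step lead? The path ends in a -23.2 kcal/mol reaction energy in electronic energy between the minima at the two ends of the path at ωB97M-V/def2-TZVP//B3LYP-D3(BJ)/def2-SVP in the gas phase. The geometry's own level has a -27.3 kcal/mol reaction energy in electronic energy between the minima at the two ends of the path at B3LYP-D3(BJ)/def2-SVP in the gas phase. The step also carries a -29.4 kcal/mol reaction energy in electronic energy between the separate, relaxed molecules of the two sides at ωB97M-V/def2-TZVP//B3LYP-D3(BJ)/def2-SVP in the gas phase. The blind forecast of -29.0 kcal/mol for the reaction energy in electronic energy between the separate, relaxed molecules of the two sides at ωB97M-V/def2-TZVP//B3LYP-D3(BJ)/def2-SVP in the gas phase lies 0.4 kcal/mol over the calculated value and counts as a hit.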